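`C[C:7](=[CH2:4])[O:9][CH2:1][C:8]#[C:6]c1cccc([N+](=O)[O-])c1`

Six reacting atoms form the ring at the saddle point of this step: C4, C7, O9, C1, C8 and C6. The step as drawn runs `C[C:7](=[CH2:4])[O:9][CH2:1][C:8]#[C:6]c1cccc([N+](=O)[O-])c1>>C[C:7]([CH2:4][C:6](c1cccc([N+](=O)[O-])c1)=[C:8]=[CH2:1])=[O:9]`. The step drawn here, read from left to right, is a propargyl Claisen-type [3,3]-sigmatropic rearrangement to an allene.

What do the structures say about these atoms? In the reactant, O9 is bonded to C7 and to C1. C7 carries a methyl group and is double-bonded to the methylene end C4. C1 is a methylene carbon attached to C8, and C8 is triple-bonded to C6, which bears the aryl ring with its nitro group.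

Which bonds change on the way to the product? C4-C6 forms and O9-C1 breaks. C7-O9 rises to a double bond and C4-C7 drops to a single bond. C1-C8 rises to a double bond, and C8-C6, triple in the reactant, is a double bond in the product. The methyl group stays on C7 and the aryl ring stays on C6.

Where do the energies come from? The saddle point and the minima on both sides were optimised at B3LYP-D3(BJ)/def2-SVP in gas phase. Every other level below is a single point on those structures. How high is the barrier at the level of the geometry, what does each other level give for this saddle point, and by how much does each differ?

Unless the sentence names something else, read every energy as electronic energy at B3LYP-D3(BJ)/def2-SVP in the gas phase and every barrier as measured from the reactant at its lowest located minimum. For this saddle point the reactant faces a barrier that comes to 27.9 kcal/mol above the reactant at its lowest located minimum, in electronic energy at B3LYP-D3(BJ)/def2-SVP in the gas phase.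

The next level is B3LYP/def2-SVP. Here the calculation returns a barrier that comes to 32.5 kcal/mol above the reactant at its lowest located minimum, in electronic energy at B3LYP/def2-SVP//B3LYP-D3(BJ)/def2-SVP in the gas phase.

Then comes PBE0-D3(BJ)/def2-SVP. The same saddle point now stands at a barrier that comes to 28.6 kcal/mol above the reactant at its lowest located minimum, in electronic energy at PBE0-D3(BJ)/def2-SVP//B3LYP-D3(BJ)/def2-SVP in the gas phase.

The remaining level is ωB97X-D/def2-SVP. Its single point yields a barrier that comes to 33.0 kcal/mol above the reactant at its lowest located minimum, in electronic energy at ωB97X-D/def2-SVP//B3LYP-D3(BJ)/def2-SVP in the gas phase.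

What energy separates the reactant and the product at these four levels? The level of the geometry has a reaction energy that comes to -25.2 kcal/mol between the reactant and the product, each at its lowest located minimum, in electronic energy at B3LYP-D3(BJ)/def2-SVP in the gas phase. Next in line stands a reaction energy that comes to -20.7 kcal/mol between the reactant and the product, each at its lowest located minimum, in electronic energy at B3LYP/def2-SVP//B3LYP-D3(BJ)/def2-SVP in the gas phase. The remaining two are a reaction energy that comes to -26.1 kcal/mol between the reactant and the product, each at its lowest located minimum, in electronic energy at PBE0-D3(BJ)/def2-SVP//B3LYP-D3(BJ)/def2-SVP in the gas phase and a reaction energy that comes to -25.8 kcal/mol between the reactant and the product, each at its lowest located minimum, in electronic energy at ωB97X-D/def2-SVP//B3LYP-D3(BJ)/def2-SVP in the gas phase.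

What separates each barrier from the value at the level of the geometry? Begin with the dispersion term. At B3LYP-D3(BJ)/def2-SVP, in electronic energy, the D3(BJ) dispersion term lowers the barrier, counted from the reactant at its lowest located minimum, by 4.6 kcal/mol. Then the two remaining levels, in the same order. In electronic energy in the gas phase, the change from B3LYP-D3(BJ)/def2-SVP to PBE0-D3(BJ)/def2-SVP//B3LYP-D3(BJ)/def2-SVP moves the barrier, counted from the reactant at its lowest located minimum, by 0.7 kcal/mol: the two values count as about the same. In electronic energy in the gas phase, the change from B3LYP-D3(BJ)/def2-SVP to ωB97X-D/def2-SVP//B3LYP-D3(BJ)/def2-SVP raises the barrier, counted from the reactant at its lowest located minimum, by 5.1 kcal/mol.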